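`[RhH2+:5]<-1<-2(<-[P:3](C)(C)CCC[P:1]1(C)C)(<-[CH2:4]=[CH:6]2C[C@@]1(c2cc(-c3cccc(c3)Cl)ccc2N=C(S)O1)C)<-[OH]C`

Both sides of the step keep Rh5 with P1 and P3 on it, plus a second hydride that stays on the metal throughout. Both also keep the far end of the organic ligand: a benzene ring fused to a ring of oxygen and nitrogen, with a sulfur-bearing carbon between those atoms, a chlorophenyl group on the benzene ring, and a methyl group on the ring carbon that carries the tether to C6. Here is the step. `[RhH2+:5]<-1<-2(<-[P:3](C)(C)CCC[P:1]1(C)C)(<-[CH2:4]=[CH:6]2C[C@@]1(c2cc(-c3cccc(c3)Cl)ccc2N=C(S)O1)C)<-[OH]C>>[RhH+:5]<-1(<-[OH]C)([C@H:6](C[C@]2(OC(S)=Nc3c2cc(cc3)-c2cc(Cl)ccc2)C)[CH3:4])<-[P:3](CCC[P:1]1(C)C)(C)C` An arrow marks a ligand atom that lends electrons to the metal, and neighbouring carbons with arrows are held side-on as one unit. The step is a hydride shift from a cationic rhodium dihydride to the end carbon of a bound alkene. At the start Rh5 bears bis(dimethylphosphino)propane and methanol. Behind geometries and energies stands a neural network potential, OrbMol v2. The complex bears one positive charge in all, and no counterion was included.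

Which atoms move? H5 walks from the metal to C4, the outer alkene carbon, while C6 stays on Rh5 and becomes the metal-bearing carbon of an alkyl group. C4-H5 forms while Rh5-H5 and Rh5-C4 turn into an agostic contact. How does the alkene sit against H5 before anything happens? At the start the alkene is already lined up with the bond from Rh5 to H5. How many ligand arrangements went in? One arrangement of the ligands was computed. Where does H5 finish relative to the metal? Though it is not drawn, at the end H5 and C4 are still held by Rh5, an agostic contact.

Now the shape, starting with the atoms on the metal. Rh5-H5 stands at 1.63 Å at the top of the barrier, against 1.57 Å in the starting form and 1.85 Å in the final form. Rh5-C4 comes to 2.24 Å at the top of the barrier, against 2.27 Å in the starting form and 2.32 Å in the final form. The alkene carbons come next. C6-C4 passes from 1.37 Å through 1.42 Å at the top of the barrier to 1.50 Å. At the top of the barrier Rh5-C6 is 2.15 Å, in the final form 2.06 Å. Then the phosphorus contacts. Rh5-P3 moves from 2.38 Å through 2.32 Å at the top of the barrier to 2.23 Å, and in the starting form Rh5-P1 is 2.26 Å, at the top of the barrier 2.30 Å, in the final form 2.36 Å. For the new bond, in the final form C4-H5 measures 1.19 Å, and no length is given for C4-H5 at the saddle, where the method is less sure.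

Energies last. OrbMol v2 imitates ωB97M-V/def2-TZVPD; a small network trained at this level on like steps corrected its electronic energies. Zero-point energy is missing from the electronic energies, while a hydrogen moves in this step. Counting starts at the starting minimum, in gas-phase electronic energy. The path passes through a saddle point 4.0 kcal/mol above the start. A single initial conformer stands behind the barrier. The end lies 1.5 kcal/mol below the start. Only this step of the cycle was calculated.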